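Start with what stays the same in both reactions, because that is nearly everything. In each one an acetyl group moves from an oxygen to a nitrogen at the two ends of the same short chain, and you can read this off the 3-chlorophenyl member as drawn: `C[C:6](=O)[O:8]/[CH:9]=[CH:5]\[CH:1]=[N:3]\c1cccc(Cl)c1>>C[C:6](=O)[N:3](c1cccc(Cl)c1)/[CH:1]=[CH:5]\[CH:9]=[O:8]`. The 3-methoxyphenyl member carries identical labels: `COc1cccc(/[N:3]=[CH:1]/[CH:5]=[CH:9]\[O:8][C:6](C)=O)c1>>COc1cccc([N:3](/[CH:1]=[CH:5]\[CH:9]=[O:8])[C:6](C)=O)c1`.

Follow those labels with me. Where does C6, the carbonyl carbon of the acetyl group, begin? It begins on O8 and ends on N3. The N3-C6 bond forms and the O8-C6 bond breaks in the same step. Now walk along the chain between them. N3-C1 drops to a single bond, C1-C5 rises to a double bond, C5-C9 drops to a single bond, and C9-O8 rises to a double bond. In the product, N3 carries the aryl ring, the acetyl group and C1, while O8 sits on C9 as a carbonyl oxygen.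

So what differs? One group. The aryl ring bonded to N3 bears a chlorine atom in one reaction and a methoxy group in the other, at the same ring position. N3 is an atom that gains a bond, and the varied group stands on the ring attached to it, away from the reacting atoms.

That leaves you with some open questions. What does this one change do to the barrier? Does it show at N3-C6, the bond at the atom carrying the ring? Does it reach O8-C6, at the other end of the chain? And where does each reaction end?

Take the barrier to begin with. Throughout this discussion, energies are given in electronic energy at ωB97M-V/def2-TZVP//B3LYP-D3(BJ)/def2-SVP in the gas phase, unless something else is named, and a barrier is counted from the reactant at its lowest located minimum. For our pair, going from the 3-chlorophenyl member to the 3-methoxyphenyl member lowers the barrier in electronic energy above the reactant at its lowest located minimum at ωB97M-V/def2-TZVP//B3LYP-D3(BJ)/def2-SVP in the gas phase by 1.5 kcal/mol, from 16.2 kcal/mol to 14.7 kcal/mol.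

Now look at the transition state of each member, taking N3-C6 and then O8-C6, and keep one convention in mind: bond orders are Wiberg bond orders in the IAO basis, at B3LYP-D3(BJ)/def2-SVP. What do you find when you set the two members side by side? The two members are about the same in the N3-C6 distance, the O8-C6 distance, the share of its change in bond order that N3-C6 has made and the share of its change in bond order that O8-C6 has made, all at the transition state.

And where on the path does each saddle point stand? The transition state is central in both members.

What about the end of the step? The reaction energy in electronic energy between the separate, relaxed molecules of the two sides at ωB97M-V/def2-TZVP//B3LYP-D3(BJ)/def2-SVP in the gas phase for the 3-chlorophenyl member, -0.6 kcal/mol, is higher than that for the 3-methoxyphenyl member, -1.9 kcal/mol.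

Return now to the two barriers, and you find that the barrier in electronic energy above the reactant at its lowest located minimum at B3LYP-D3(BJ)/def2-SVP in the gas phase for the 3-chlorophenyl member, 13.4 kcal/mol, is higher than that for the 3-methoxyphenyl member, 12.0 kcal/mol.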